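The reactant `N#Cc1cccc([C@@H:8]2[CH:5]=[CH:6][CH:9]=[CH:2]C2)c1` is a cyclohexadiene ring that carries an aryl group with a cyano substituent in the meta position. The aryl group sits on C8, the same carbon that bears H8. Within the ring, C8 is joined on one side to C5 and on the other to a methylene carbon. From C5 the drawn diene runs through C6 and C9 to C2, and C2 is joined to the same methylene carbon. C8 and C2 are thus the two ends of a five-carbon chain, and the labelled reaction `N#Cc1cccc([C@H:8]2C[CH:2]=[CH:9][CH:6]=[CH:5]2)c1>>N#Cc1cccc([C:8]2=[CH:5][CH:6]=[CH:9][CH2:2]C2)c1` moves the hydrogen from one end to the other. H8-C8 breaks and H8-C2 forms. C8-C5 rises to a double bond and C5-C6 drops to a single bond. C6-C9 rises to a double bond and C9-C2 drops to a single bond. In the product `N#Cc1cccc([C:8]2=[CH:5][CH:6]=[CH:9][CH2:2]C2)c1` the diene begins at C8, the carbon attached to the aryl ring, and C2 has become a second methylene group.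

How high does the saddle point of this hydrogen shift lie above the reactant, and how does the product compare with the reactant in energy? How far does each answer depend on the level at which the energy is evaluated? The saddle point and the minima on both sides were optimised at B3LYP-D3(BJ)/def2-SVP, and each other level is a single point on those structures. As a convention, energies are given in electronic energy at B3LYP-D3(BJ)/def2-SVP in the gas phase, unless something else is named, and a barrier is counted from the reactant at its lowest located minimum. For the climb, the geometry's own level yields a barrier of 39.1 kcal/mol in electronic energy above the reactant at its lowest located minimum at B3LYP-D3(BJ)/def2-SVP in the gas phase. Between reactant and product it finds a -5.0 kcal/mol reaction energy in electronic energy between the separate, relaxed molecules of the two sides at B3LYP-D3(BJ)/def2-SVP in the gas phase. With the dispersion term left out, the calculation gives a barrier of 38.7 kcal/mol in electronic energy above the reactant at its lowest located minimum at B3LYP/def2-SVP//B3LYP-D3(BJ)/def2-SVP in the gas phase. Here, at B3LYP-D3(BJ)/def2-SVP, in electronic energy, the D3(BJ) dispersion term moves the barrier, counted from the reactant at its lowest located minimum, by 0.4 kcal/mol, which counts as about the same. The energy change of the step then comes out as a -6.4 kcal/mol reaction energy in electronic energy between the separate, relaxed molecules of the two sides at B3LYP/def2-SVP//B3LYP-D3(BJ)/def2-SVP in the gas phase. The remaining level returns a barrier of 41.4 kcal/mol in electronic energy above the reactant at its lowest located minimum at ωB97M-V/def2-TZVP//B3LYP-D3(BJ)/def2-SVP in the gas phase. For product against reactant it has a -3.3 kcal/mol reaction energy in electronic energy between the separate, relaxed molecules of the two sides at ωB97M-V/def2-TZVP//B3LYP-D3(BJ)/def2-SVP in the gas phase. As for the shift, set against B3LYP-D3(BJ)/def2-SVP, ωB97M-V/def2-TZVP//B3LYP-D3(BJ)/def2-SVP raises the barrier, counted from the reactant at its lowest located minimum, by 2.3 kcal/mol, both in electronic energy in the gas phase.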